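Which bonds have to be made and broken? They are read off the reaction as drawn, `CC[N+:6](=[CH2:4])[C-:1](C#N)[C:2](C(C)(C)C)=[O:3]>>CC[N:6]1[CH2:4][O:3][C:2](C(C)(C)C)=[C:1]1C#N`. One new bond is drawn, C4-O3, and it closes a ring of five atoms: N6, C4, O3, C2 and C1. No pair of bonded atoms comes apart. The change lies in the bonds that stay: N6-C4 drops to a single bond, C2-O3 drops to a single bond, and C1-C2 rises to a double bond. The cyano group stays on C1, the tert-butyl group on C2 and the ethyl group on N6. The positive charge drawn on N6 and the negative charge drawn on C1 are both absent from the drawn product.

As drawn, from left to right, this step is a ring closure of an acyl azomethine ylide to a 4-oxazoline.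

The saddle point and the minima on both sides were optimised at B3LYP-D3(BJ)/def2-SVP. Every other level here is a single point on those structures. Two questions are open: how far does the barrier differ from level to level, and how high is it at each? In what comes, energies are given in electronic energy at B3LYP-D3(BJ)/def2-SVP in the gas phase and a barrier is counted from the reactant at its lowest located minimum, unless something else is named.

What does a change of basis set alone do? For one other basis set, in electronic energy in the gas phase, the change from B3LYP-D3(BJ)/def2-SVP to B3LYP-D3(BJ)/6-31G(d)//B3LYP-D3(BJ)/def2-SVP moves the barrier, counted from the reactant at its lowest located minimum, by 1.0 kcal/mol: the two values count as about the same. The question is put again with a second basis set, and in electronic energy in the gas phase, the change from B3LYP-D3(BJ)/def2-SVP to B3LYP-D3(BJ)/def2-TZVP//B3LYP-D3(BJ)/def2-SVP moves the barrier, counted from the reactant at its lowest located minimum, by 0.1 kcal/mol: the two values count as about the same.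

What does another functional do on the basis set of the geometry? Here, in electronic energy in the gas phase, the change from B3LYP-D3(BJ)/def2-SVP to ωB97X-D/def2-SVP//B3LYP-D3(BJ)/def2-SVP lowers the barrier, counted from the reactant at its lowest located minimum, by 1.1 kcal/mol.

And a level where functional and basis set both differ? For this case, in electronic energy in the gas phase, the change from B3LYP-D3(BJ)/def2-SVP to M06-2X/6-311+G(d,p)//B3LYP-D3(BJ)/def2-SVP moves the barrier, counted from the reactant at its lowest located minimum, by 0.7 kcal/mol: the two values count as about the same.

How high, then, are the barriers themselves? The level of the geometry has a 7.6 kcal/mol barrier in electronic energy above the reactant at its lowest located minimum at B3LYP-D3(BJ)/def2-SVP in the gas phase. Next comes a 6.6 kcal/mol barrier in electronic energy above the reactant at its lowest located minimum at B3LYP-D3(BJ)/6-31G(d)//B3LYP-D3(BJ)/def2-SVP in the gas phase. The second basis set brings a 7.7 kcal/mol barrier in electronic energy above the reactant at its lowest located minimum at B3LYP-D3(BJ)/def2-TZVP//B3LYP-D3(BJ)/def2-SVP in the gas phase. The third single point yields a 6.5 kcal/mol barrier in electronic energy above the reactant at its lowest located minimum at ωB97X-D/def2-SVP//B3LYP-D3(BJ)/def2-SVP in the gas phase. The fourth yields an 8.3 kcal/mol barrier in electronic energy above the reactant at its lowest located minimum at M06-2X/6-311+G(d,p)//B3LYP-D3(BJ)/def2-SVP in the gas phase.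

Now the other end of the path: how does the closed ring stand against the open reactant? The level of the geometry has a reaction energy that comes to -4.6 kcal/mol in electronic energy between the reactant and the product, each at its lowest located minimum at B3LYP-D3(BJ)/def2-SVP in the gas phase. Next comes a reaction energy that comes to -6.1 kcal/mol in electronic energy between the reactant and the product, each at its lowest located minimum at B3LYP-D3(BJ)/6-31G(d)//B3LYP-D3(BJ)/def2-SVP in the gas phase. The second basis set brings a reaction energy that comes to -4.1 kcal/mol in electronic energy between the reactant and the product, each at its lowest located minimum at B3LYP-D3(BJ)/def2-TZVP//B3LYP-D3(BJ)/def2-SVP in the gas phase. The third single point yields a reaction energy that comes to -10.3 kcal/mol in electronic energy between the reactant and the product, each at its lowest located minimum at ωB97X-D/def2-SVP//B3LYP-D3(BJ)/def2-SVP in the gas phase. The fourth yields a reaction energy that comes to -9.8 kcal/mol in electronic energy between the reactant and the product, each at its lowest located minimum at M06-2X/6-311+G(d,p)//B3LYP-D3(BJ)/def2-SVP in the gas phase.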